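How much does the barrier of this step depend on the kind of calculation, and what should I allow for on a next step of its class?

Look at what sits at the reacting atoms in `C[C:8]#[N+:7][N-:1]/[CH:5]=[N:2]/c1ccccc1>>C[c:8]1[n:7][n:1][cH:5][n:2]1-c1ccccc1`: a methyl group on C8 and a phenyl group on N2. As drawn, from left to right, this step is a ring closure of an N-imidoyl nitrile imine to a 4H-1,2,4-triazole. In the reactant, an open chain runs from C8 through N7 and N1 and C5 to N2. C8 is triply bonded to N7, which bears the formal positive charge. N1 bears the formal negative charge and is singly bonded to C5, and C5 carries one hydrogen and a double bond to N2. The one bond that forms is C8-N2, and it closes a five-membered ring. In that ring, C8-N7 drops to a double bond, N1-C5 rises to a double bond, and C5-N2 drops to a single bond. No formal charge remains on N7 or N1.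

Geometries from B3LYP-D3(BJ)/def2-SVP; on them electronic energies in the gas phase, barriers from the reactant at its lowest located minimum. From B3LYP-D3(BJ)/def2-SVP to B3LYP-D3(BJ)/def2-TZVP this step's barrier goes from 6.0 kcal/mol to 5.7 kcal/mol: by -0.3 kcal/mol. Eight of ten of the 33 steps of its class computed alike show a move between -0.5 kcal/mol and +0.1 kcal/mol, with a median of -0.2 kcal/mol: this step lies inside that span. A small median move, -0.2 kcal/mol: the allowance is what to mind; the barrier at B3LYP-D3(BJ)/def2-TZVP of a next step computed alike is estimated by its barrier at B3LYP-D3(BJ)/def2-SVP with the class's median added, give or take 0.3 kcal/mol: the sum lay that near in eight of ten or more of the steps counted. On this step itself the barrier at B3LYP-D3(BJ)/def2-SVP lies 0.3 kcal/mol from the one at B3LYP-D3(BJ)/def2-TZVP; the median added brings it to 5.8 kcal/mol, 0.1 kcal/mol away: within the allowance. This step is one of the 33 steps counted.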